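`CC(C)[N:5]=[N+:9]=[N-:1].C[C:2](C)=[CH2:4]`

Student: How high is the barrier when these two molecules close a ring, and what does the transition state look like?

Tutor: Let us start where a forecaster who saw only the drawn structures started. The forecaster thought of a ring closure in a single event, with both new bonds expected to close through one saddle point. The forecaster reasoned that the cost would come from bending the three-nitrogen unit and from pyramidalising the two alkene carbons. It reasoned that the two methyl groups on C2 would leave little room there, so that N1-C2 should stay long. The forecaster expected the bond from N5 to the bare methylene carbon C4 to be the shorter one. The forecaster judged an alkyl-substituted three-nitrogen unit to be a sluggish partner for a simple alkene, and it reasoned that the electron demand of the two would be poorly paired. The forecaster concluded that the barrier should be moderately high for a ring closure of this kind. On the place of the saddle point, the forecaster guessed central, and it argued that enough bonding would have developed by then.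

Now the structures themselves. To fix the names, partner A is `CC(C)[N:5]=[N+:9]=[N-:1]`, which bears N1, N5 and N9, and partner B is `[CH2:4]=[C:2](C)C`, which bears C2 and C4. The whole change is `CC(C)[N:5]=[N+:9]=[N-:1].C[C:2](C)=[CH2:4]>>CC(C)[N:5]1[N:9]=[N:1][C:2](C)(C)[CH2:4]1`. As drawn, N5-C4 forms and N1-C2 forms, so the product `CC(C)[N:5]1[CH2:4][C:2](C)(C)[N:1]=[N:9]1` holds a ring of five atoms. N5 carries the isopropyl group, and C2 carries the two methyl groups.

We begin with geometry. The optimised saddle point has N5-C4 measuring 2.15 Å at the transition state. For this bond, the forecast of 2.15 Å for N5-C4 came out exactly right, which counts as a hit. The other new bond appears as N1-C2 measuring 2.17 Å. The forecast of 2.35 Å for N1-C2 came out 0.18 Å too long. Set side by side, N5-C4 at the transition state, 2.15 Å, and N1-C2, 2.17 Å, are about the same. At the end of the path the ring shows N5-C4 measuring 1.46 Å at the product end of the path and N1-C2 measuring 1.50 Å.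

Next comes the energy, and a convention is needed: energies are given in electronic energy at ωB97M-V/def2-TZVP//B3LYP-D3(BJ)/def2-SVP in the gas phase, unless something else is named, and a barrier is counted from the separated molecules. It helps to split the climb into parts, and the 22.0 kcal/mol of electronic energy to distort partner A, the 8.0 kcal/mol of electronic energy to distort partner B and the electronic interaction energy of -14.3 kcal/mol between them add up to the barrier of 15.7 kcal/mol in electronic energy above the separated molecules at B3LYP-D3(BJ)/def2-SVP in the gas phase. In this splitting, the electronic distortion energy of partner A at B3LYP-D3(BJ)/def2-SVP in the gas phase, 22.0 kcal/mol, is larger than that of partner B, 8.0 kcal/mol. With the larger basis the calculation finds a 21.9 kcal/mol barrier in electronic energy above the separated molecules at ωB97M-V/def2-TZVP//B3LYP-D3(BJ)/def2-SVP in the gas phase. On the height of the climb, the blind forecast of 22.0 kcal/mol for the barrier in electronic energy above the separated molecules at ωB97M-V/def2-TZVP//B3LYP-D3(BJ)/def2-SVP in the gas phase came out 0.1 kcal/mol too high, which counts as a hit. Beyond the saddle point lies the product, with a -31.1 kcal/mol reaction energy in electronic energy between the separate, relaxed molecules of the two sides at ωB97M-V/def2-TZVP//B3LYP-D3(BJ)/def2-SVP in the gas phase.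

Your second question was about the look of the transition state. One more convention: the charges are IAO charges and the bond orders are of Wiberg's kind, in the IAO basis, at B3LYP-D3(BJ)/def2-SVP. In these terms, N5-C4 has made 34% of its change in bond order at the transition state, and N1-C2 has made 35% of its change in bond order. The bonds that are being given up appear as C4-C2 with a bond order of 1.53 and N5-N9 with a bond order of 1.43. As to where the saddle point sits along the path, the blind forecast that the transition state would be central does not hold: this is an early transition state.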